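`Cc1ccc(/[N:1]=[CH:9]/[CH:5]=[CH:4]\[CH3:2])cc1>>Cc1ccc([NH:1]/[CH:9]=[CH:5]\[CH:4]=[CH2:2])cc1`

`COC(=O)c1ccc(/[N:1]=[CH:9]/[CH:5]=[CH:4]\[CH3:2])cc1>>COC(=O)c1ccc([NH:1]/[CH:9]=[CH:5]\[CH:4]=[CH2:2])cc1`

As drawn, from left to right, either reaction is a [1,5] sigmatropic shift of hydrogen from a methyl group, cis to the imine carbon and facing the lone pair of nitrogen, to the nitrogen of a 1-azadiene, giving a dienamine.

One change separates the two structures: the 4-methylphenyl member has a methyl group on the ring carbon opposite the one bonded to N1, and the 4-(methoxycarbonyl)phenyl member has the methoxycarbonyl group there. The rest of the two drawings is identical. Each molecule is an imine. N1 is double-bonded to C9 and also bonded to the phenyl ring; C9 is bonded to C5, C5 is double-bonded to C4, and C4 carries the methyl carbon C2, which holds H2.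

In both reactions H2 changes partners: H2-C2 breaks and H2-N1 forms. In the same step C2-C4 rises to a double bond, C5-C9 rises to a double bond, C4-C5 drops to a single bond and C9-N1 drops to a single bond. The chain of N1, C9, C5, C4 and C2 stays intact.

The substituted phenyl ring as a whole sits directly on N1, an atom that gains a bond to the former H2. The group that differs is further off, three ring bonds from the carbon attached to N1, and as drawn nothing in the ring or in that group changes its bonds.

In each product N1 carries the former H2, the phenyl ring and C9. C9 is double-bonded to C5, C5 is bonded to C4, and C4 is double-bonded to C2, now a methylene end.

The numbers compared are electronic energies at B3LYP-D3(BJ)/def2-SVP; the geometries come from the gas phase for both media; the two barriers have the same kind of zero: the reactant at its lowest located minimum; two barriers that lie 1.0 kcal/mol or less apart count as too close to call.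

In the gas phase the calculation gives 25.3 kcal/mol for the 4-methylphenyl member and 25.8 kcal/mol for the 4-(methoxycarbonyl)phenyl member; at 0.5 kcal/mol apart the two are too close to call.

In a conductor-like polarizable continuum model of acetonitrile, the 4-methylphenyl member has a barrier of 25.7 kcal/mol and the 4-(methoxycarbonyl)phenyl member one of 27.1 kcal/mol; between the two lies a gap of 1.4 kcal/mol, the 4-methylphenyl member being the lower.

Going from the gas phase to the conductor-like model of acetonitrile, the barrier of the 4-methylphenyl member moves by +0.4 kcal/mol, that of the 4-(methoxycarbonyl)phenyl member by +1.3 kcal/mol: the gap (the 4-(methoxycarbonyl)phenyl member's barrier less the 4-methylphenyl member's) goes from +0.5 kcal/mol to +1.4 kcal/mol and so moves by 0.9 kcal/mol.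

Across 163 counted pairs of 135 reactions in this class, a gap moves by 0.4 kcal/mol in the median where a barrier moves by 0.5 kcal/mol (sizes alone), and by 1.0 kcal/mol or less in eight pairs of ten; of the 91 pairs whose gap is called in the gas phase, the order in the conductor-like model of acetonitrile is the same in 85, the reverse in none and too close to call in 6; this pair is among those counted.

When a further pair of the class is taken up, the estimate of the gap in the conductor-like model of acetonitrile is the gap in the gas phase, to within 1.0 kcal/mol in eight cases of ten; a barrier by itself moves by 0.5 kcal/mol in the median, more than a gap (0.4 kcal/mol) but less than twice as far; the 1.0 kcal/mol comes from the spread of the gaps' moves and says nothing of the error of the continuum model.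

With 0.9 kcal/mol, the move of this pair's gap lies within the allowance of 1.0 kcal/mol; the order of the two is too close to call in the gas phase and called in the conductor-like model of acetonitrile, with the 4-methylphenyl member the lower.

How often such an estimate holds was counted on some computed cases of the class; for further cases it may hold less often.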